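`C[N+:8](C)([C@@H:9](c1ccoc1)[CH:1]=[CH2:6])[O-:5]`

One bond has to be made, C6-O5, and one has to be broken, C9-N8, in `C[N+:8](C)([C@@H:9](c1ccoc1)[CH:1]=[CH2:6])[O-:5]>>C[N:8](C)[O:5][CH2:6]/[CH:1]=[CH:9]\c1ccoc1`. As drawn, from left to right, this step is a [2,3]-Meisenheimer rearrangement of an allylic amine oxide. The reactant is a neutral molecule with two formal charges: N8 is positive and carries two methyl groups, C9 and O5, and O5 is negative. C9 is a stereocentre with one hydrogen, a furan ring and a vinyl group. The furan ring is attached through the carbon one atom removed from its ring oxygen. In the vinyl group, C1 is the inner carbon and C6 is the methylene end. The atoms O5, N8, C9, C1 and C6 make a chain of five atoms, and the new bond joins its two ends. The double bond also changes place: C6-C1 drops to a single bond and C1-C9 rises to a double bond. In the product, O5 links N8 to the methylene carbon C6, and N8 is an uncharged amine nitrogen. C9 is no longer a stereocentre: it bears one hydrogen and the furan ring, and its double bond is drawn Z. Harmonic frequencies, geometries and energies all come from B3LYP-D3(BJ)/def2-SVP, gas phase; both barriers are heights above the reactant at its lowest located minimum; throughout this class one molecule passes through the saddle point. The zero-point energy is the vibrational energy left at absolute zero; the saddle point's share less the starting point's is added to the electronic barrier. On this step a correction of -1.1 kcal/mol links the electronic barrier, 10.5 kcal/mol, to the barrier with zero-point energy, 9.4 kcal/mol. A median correction of -1.5 kcal/mol comes from 91 counted steps of the class; the range -1.9 kcal/mol to -0.9 kcal/mol covers four of five; the step told here lies inside that range. The rule to carry over: electronic barrier less 1.5 kcal/mol gives the barrier with zero-point energy, within 0.6 kcal/mol for at least four in five counted steps. For this step the median correction gives 9.0 kcal/mol, the computed barrier 9.4 kcal/mol: a gap of 0.4 kcal/mol, inside the margin. This step's electronic barrier is better taken from ωB97M-V/def2-TZVP, which on the same geometries gives 23.4 kcal/mol.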